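Take nothing on trust and start from what the labels force. In `C[C:6](N)([CH:1]=O)[CH2:7][NH2:3]>>C[C:6](N)=[CH2:7].O=[CH:1][NH2:3]`, N3-C1 forms, C6-C1 breaks and C7-N3 breaks. The reactant `C[C:6](N)([CH:1]=O)[CH2:7][NH2:3]` has C6 joined to a methyl group, an amino group, the carbonyl carbon C1 and the methylene carbon C7, and C7 in turn carries the amino nitrogen N3. The products divide these atoms up: C6 and C7 stay in `[CH2:7]=[C:6](C)N`, where C6-C7 rises to a double bond, and N3 and C1 end up joined in `[NH2:3][CH:1]=O`. So one molecule gives two. C1, C6, C7 and N3 are the reacting atoms, and at the transition state they form a ring of four atoms.

That much the drawing settles. What it leaves open has to be asked plainly. Where on the path does the transition state lie? How high does it stand? Do the bonds change together or one after the other? Each question needs the calculation, and each answer is worth taking only with its terms stated. Two conventions have to be fixed. Barriers are counted from the minimum at the reactant end of the path; unless something else is named they are given in electronic energy, in the gas phase, at B3LYP-D3(BJ)/def2-SVP. By bond order is meant the Wiberg bond order in the IAO basis.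

Now follow the atoms from the reactant end. What has to be looked at is the gap between N3 and C1, and the two bonds that are to go. Three distances in the molecule carry this, and at 26% of the stretch of the path in which the bonds change the electronic energy at B3LYP-D3(BJ)/def2-SVP in the gas phase is 27.3 kcal/mol above the minimum at the reactant end of the path, with N3-C1 at 1.77 Å (bond order 0.47), C6-C1 at 1.60 Å (0.86), C7-N3 at 1.52 Å (0.96).

The next thing to pin down is the top of the climb. Where does it stand? The transition state comes at 56% of the stretch of the path in which the bonds change, and judged by how far the bond changes have come, the transition state is central. How high is it, then? The climb comes out as a barrier in electronic energy above the minimum at the reactant end of the path at B3LYP-D3(BJ)/def2-SVP in the gas phase that comes to 58.8 kcal/mol. Beside it stands a barrier in electronic energy above the minimum at the reactant end of the path at ωB97M-V/def2-TZVP//B3LYP-D3(BJ)/def2-SVP in the gas phase that comes to 63.5 kcal/mol.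

A height is silent on the sequence of the bonds, which needs its own check. Do the new bond at C1 and the old one at C1 move in step? Along the path C6-C1 lags behind N3-C1. On this, N3-C1 is half changed at 38% of the stretch of the path in which the bonds change, and C6-C1 is half changed at 58% of that stretch. And what of C7-N3, the remaining bond to break? C7-N3 is half changed at 54% of that stretch.

What is left of C6-C1 and C7-N3 on the far side of the transition state, and where does N3-C1 stand? The three distances come up again, and at 75% of the stretch of the path in which the bonds change the electronic energy at B3LYP-D3(BJ)/def2-SVP in the gas phase is 40.8 kcal/mol above the minimum at the reactant end of the path, with N3-C1 at 1.46 Å (bond order 0.96), C6-C1 at 2.16 Å (0.16), C7-N3 at 2.25 Å (0.07). The point at 75% of that stretch is not the path's end: its energy stands 49.3 kcal/mol above the minimum at the product end of the path. The step has a reaction energy in electronic energy between the minima at the two ends of the path at B3LYP-D3(BJ)/def2-SVP in the gas phase that comes to -8.5 kcal/mol.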